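Picture yourself with nothing but the drawing of `CC1(C)C[C:5](C)(C)[C:1]1(N)[OH:3]` and of what it turns into, `CC(C)(C[CH:5](C)C)[C:1](N)=[O:3]`. The forecaster thought at once of a cramped hydrogen shift. Read the bonds off the structures. C1 carries the amino group and the hydroxyl oxygen O3, and it sits in a ring of four carbons next to C5, which bears two methyl groups. The ring bond C5-C1 breaks, O3-H3 breaks, C5-H3 forms, and the open chain ends in an amide group. The reacting atoms at the transition state form a ring of four atoms.

What would that cost? The forecaster reasoned that a four-centre hydrogen transfer gives poor overlap at the moving hydrogen, and that this alone should push the barrier up. It reasoned that the opening of the small ring should give some of that back. The forecaster argued that the two methyl groups on C5 would steady whatever character builds up on that carbon. The amino group on C1 was expected to make the new carbonyl cheap to build. Weighing cost against relief, the forecaster expected a barrier somewhat eased from what the bare four-centre shift would ask.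

And where on the path should the saddle point lie? The forecaster reasoned that a step releasing so much energy should not have a late transition state. It also thought that the tight geometry would force H3 to be roughly midway between O3 and C5 while the ring bond is already stretched. The transition state was therefore expected to be central, with both bonds to H3 stretched beyond their normal lengths.

Now to the optimised structures, beginning with the geometry. You start from O3-H3 at 0.96 Å at the reactant end of the path and C5-C1 at 1.60 Å. At the saddle point the ring bond appears as C5-C1 at 2.36 Å at the transition state. How close has H3 come to its new carbon? The calculation finds C5-H3 at 1.73 Å. The forecast of 1.45 Å for C5-H3 came out 0.28 Å too short. The bond that H3 is leaving stands as O3-H3 at 1.08 Å. On this second distance, the forecast of 1.25 Å for O3-H3 came out 0.17 Å too long.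

Before you ask for the height, note the convention: energies are given in electronic energy at ωB97M-V/def2-TZVP//B3LYP-D3(BJ)/def2-SVP in the gas phase, unless something else is named, and a barrier is counted from the minimum at the reactant end of the path. The climb comes out as a barrier of 57.4 kcal/mol in electronic energy above the minimum at the reactant end of the path at ωB97M-V/def2-TZVP//B3LYP-D3(BJ)/def2-SVP in the gas phase. The blind forecast of 48.0 kcal/mol for the barrier in electronic energy above the minimum at the reactant end of the path at ωB97M-V/def2-TZVP//B3LYP-D3(BJ)/def2-SVP in the gas phase came out 9.4 kcal/mol too low.

How far has each bond come? A word on terms: bond orders are Wiberg bond orders in the IAO basis and charges are IAO charges, at B3LYP-D3(BJ)/def2-SVP. In these terms C5-C1 has made 75% of its change in bond order at the transition state, while O3-H3 has made 36% of its change in bond order and C5-H3 has made 24% of its change in bond order. On average the three forming and breaking bonds stand at 45% of their change in bond order. As for the place of the saddle point on the path, the blind forecast that the transition state would be central holds: the saddle point is central.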